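Let us put the step on the board and read it from left to right: `Fc1ccc([C:2]#[N+:1][CH2-:5])cc1.C[C:7]#[CH:3]>>C[C:7]1=[CH:3][CH2:5][N:1]=[C:2]1c1ccc(F)cc1`. On C2 sits a para-fluorophenyl ring, and C2 is joined to N1, which bears the formal positive charge. N1 also carries C5, a methylene end with the formal negative charge. In the alkyne, C7 bears a methyl group and C3 bears a hydrogen. Two bonds form, C2-C7 and C5-C3, and both C7-C3 and N1-C2 are drawn triple among the reactants and double in the product. The product carries a five-membered ring, with the methyl group on C7 and the para-fluorophenyl ring on C2.

The step drawn here, read from left to right, is a 1,3-dipolar cycloaddition of a nitrile ylide to an alkyne.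

The saddle point and the minima on both sides were optimised at B3LYP-D3(BJ)/def2-SVP. Every other level we look at today is a single point on those structures. So two questions stand on the board. How high is the saddle point above the two starting molecules, and how much energy separates the two sides? And how far do those figures differ from one level to the next?

Unless something else is named, barriers are counted from the separated molecules and given in electronic energy, in the gas phase, at B3LYP-D3(BJ)/def2-SVP. Our starting figure is a barrier that comes to 7.3 kcal/mol above the separated molecules, in electronic energy at B3LYP-D3(BJ)/def2-SVP in the gas phase. Across the whole step we write down a reaction energy of -90.2 kcal/mol between the separate, relaxed molecules of the two sides, in electronic energy at B3LYP-D3(BJ)/def2-SVP in the gas phase.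

Now we stay with one functional and change the basis set. On the optimised structures, the calculation gives a barrier that comes to 8.9 kcal/mol above the separated molecules, in electronic energy at B3LYP-D3(BJ)/def2-TZVP//B3LYP-D3(BJ)/def2-SVP in the gas phase. For the whole step we note a reaction energy of -84.7 kcal/mol between the separate, relaxed molecules of the two sides, in electronic energy at B3LYP-D3(BJ)/def2-TZVP//B3LYP-D3(BJ)/def2-SVP in the gas phase. In electronic energy in the gas phase, the change from B3LYP-D3(BJ)/def2-SVP to B3LYP-D3(BJ)/def2-TZVP//B3LYP-D3(BJ)/def2-SVP raises the barrier, counted from the separated molecules, by 1.6 kcal/mol.

Next we take another functional, with the basis set of the optimisation. This single point brings a barrier that comes to 6.5 kcal/mol above the separated molecules, in electronic energy at PBE0-D3(BJ)/def2-SVP//B3LYP-D3(BJ)/def2-SVP in the gas phase. Beside it on the board goes a reaction energy of -100.8 kcal/mol between the separate, relaxed molecules of the two sides, in electronic energy at PBE0-D3(BJ)/def2-SVP//B3LYP-D3(BJ)/def2-SVP in the gas phase. In electronic energy in the gas phase, the change from B3LYP-D3(BJ)/def2-SVP to PBE0-D3(BJ)/def2-SVP//B3LYP-D3(BJ)/def2-SVP moves the barrier, counted from the separated molecules, by 0.8 kcal/mol: the two values count as about the same.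

The last level on our list changes functional and basis set at once. Here we meet a barrier that comes to 10.3 kcal/mol above the separated molecules, in electronic energy at ωB97X-D/6-311+G(d,p)//B3LYP-D3(BJ)/def2-SVP in the gas phase. For the whole step we write a reaction energy of -94.0 kcal/mol between the separate, relaxed molecules of the two sides, in electronic energy at ωB97X-D/6-311+G(d,p)//B3LYP-D3(BJ)/def2-SVP in the gas phase. In electronic energy in the gas phase, the change from B3LYP-D3(BJ)/def2-SVP to ωB97X-D/6-311+G(d,p)//B3LYP-D3(BJ)/def2-SVP raises the barrier, counted from the separated molecules, by 3.0 kcal/mol.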